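Start with what stands around the reacting atoms in `C[C@@H](c1ccc(Br)cc1)[CH:8]=[O+:6][BH-:9](C)C>>C[C@@H](c1ccc(Br)cc1)[CH2:8][O:6][B:9](C)C`. On the left, boron B9 carries two methyl groups and the hydrogen H9, and its fourth bond goes to oxygen O6. O6 is double-bonded to C8, a carbon with one hydrogen of its own. The step drawn here, read from left to right, is a hydride shift from boron to carbon in the Lewis adduct of a borane and a carbonyl compound.

The carbonyl compound is an aldehyde, and the borane is dimethylborane, bound through boron to the aldehyde oxygen. As drawn, the adduct has a formal plus charge on O6 and a formal minus charge on B9, and the molecule as a whole is neutral. The carbon next to C8 is a stereocentre. Besides C8 it carries a methyl group, a hydrogen and a benzene ring with bromine in the para position. This stereocentre stands outside the bonds that change: every bond on it is drawn alike on both sides, with the same configuration.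

The change sits at B9, O6, C8 and H9. The B9-H9 bond breaks, and H9 goes to C8 in the new H9-C8 bond. The C8-O6 bond drops to a single bond. B9-O6 is drawn as a single bond on both sides. The product is neutral at every atom: C8 is now a methylene carbon bearing the former H9 and its original hydrogen, O6 joins C8 to B9 through two single bonds, and B9 bears the two methyl groups and O6, three substituents in all.

Barriers from the reactant at its lowest located minimum, in electronic energy, in the gas phase, on geometries optimised at B3LYP-D3(BJ)/def2-SVP. This step's barrier is 13.7 kcal/mol at B3LYP/def2-SVP and 12.3 kcal/mol at B3LYP-D3(BJ)/def2-SVP: it moves by -1.4 kcal/mol. Of its class 30 steps are computed alike: for them that move has a median of -1.0 kcal/mol, and eight of ten lie between -1.8 kcal/mol and -0.7 kcal/mol: this step lies inside that span. What to allow for on a next step of this class computed alike: 0.8 kcal/mol around the barrier at B3LYP/def2-SVP with the class's median added, as in eight of ten or more of these steps. Held against this step: the sum, 12.7 kcal/mol, lies 0.4 kcal/mol from the barrier at B3LYP-D3(BJ)/def2-SVP, 12.3 kcal/mol: inside the allowance.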